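Student: When someone quotes "the barrier" for this cycloaddition, which number do they mean?

Tutor: Start with the drawn structures. In `CC[C:8]#[N+:4][O-:2]` the carbon C8 carries an ethyl group and is joined through N4 to the terminal oxygen O2, with formal charges on N4 and O2. In `O=C/[CH:6]=[CH:1]/c1ccco1` the alkene carbon C6 bears the aldehyde group and C1 bears the furyl ring. In the product `CC[C:8]1=[N:4][O:2][C@H:1](c2ccco2)[C@H:6]1C=O` C8-C6 forms and O2-C1 forms, C6-C1 drops to a single bond, C8-N4 drops to a double bond, and a five-membered ring results.

What would one say about the height of the climb from the structures alone? The forecaster reasoned that the aldehyde group should bring the frontier orbitals of the two partners into good overlap and ease the addition. It thought that the furyl ring would help as well, but that giving up the conjugation of the enal should offset some of this. For the reaction energy, the forecaster argued that turning two pi bonds into two sigma bonds within a stable ring should release a great deal of energy, and that the lost conjugation would trim it.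

Now a convention is needed: barriers are counted from the separated molecules; unless something else is named they are given in electronic energy, in the gas phase, at ωB97M-V/def2-TZVP//B3LYP-D3(BJ)/def2-SVP. In that convention the saddle point stands at a barrier of 10.1 kcal/mol in electronic energy above the separated molecules at ωB97M-V/def2-TZVP//B3LYP-D3(BJ)/def2-SVP in the gas phase. On the height of the climb, the blind forecast of 13.0 kcal/mol for the barrier in electronic energy above the separated molecules at ωB97M-V/def2-TZVP//B3LYP-D3(BJ)/def2-SVP in the gas phase lies 2.9 kcal/mol over the calculated value. The product side closes with a reaction energy in electronic energy between the separate, relaxed molecules of the two sides at ωB97M-V/def2-TZVP//B3LYP-D3(BJ)/def2-SVP in the gas phase that comes to -39.7 kcal/mol. The blind forecast of -42.0 kcal/mol for the reaction energy in electronic energy between the separate, relaxed molecules of the two sides at ωB97M-V/def2-TZVP//B3LYP-D3(BJ)/def2-SVP in the gas phase lies 2.3 kcal/mol under the calculated value.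

Next, change the kind of energy and keep the zero. With vibrations at rest included, going from electronic energy to electronic energy with zero-point energy at B3LYP-D3(BJ)/def2-SVP in the gas phase moves the barrier, counted from the separated molecules, by 0.7 kcal/mol, which counts as about the same. One kind further, going from electronic energy to enthalpy at B3LYP-D3(BJ)/def2-SVP in the gas phase moves the barrier, counted from the separated molecules, by 0.2 kcal/mol, which counts as about the same. The free energy is another matter: going from electronic energy to free energy (harmonic, 1 atm) at B3LYP-D3(BJ)/def2-SVP in the gas phase raises the barrier, counted from the separated molecules, by 13.3 kcal/mol. With the low modes treated after Grimme, the same saddle point shows a barrier of 24.4 kcal/mol in free energy (low modes after Grimme, 1 atm) above the separated molecules at ωB97M-V/def2-TZVP//B3LYP-D3(BJ)/def2-SVP in the gas phase. A free energy also needs a standard state, and for dissolved species the customary choice is a concentration of one mole per litre for each species in place of a pressure of one atmosphere. With that choice one arrives at a barrier of 22.5 kcal/mol in free energy (low modes after Grimme, 1 M) above the separated molecules at ωB97M-V/def2-TZVP//B3LYP-D3(BJ)/def2-SVP in the gas phase.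

Finally, move the zero itself. The two partners form a complex on the way to the saddle point, and counting from it yields a barrier of 17.5 kcal/mol in electronic energy above the complex of the two partners at ωB97M-V/def2-TZVP//B3LYP-D3(BJ)/def2-SVP in the gas phase.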